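Picture what the forecaster had in front of it: two drawn molecules, the product, the list of bonds that change, and the question. It had no geometry, no energy, no charge from any calculation. So let us start where it started, with the structures.

Partner A is `[CH2-:2]/[N+:5](C)=[CH:9]/C#N`, which bears C2, N5 and C9, and partner B is `[CH2:8]=[CH:7]C(N)=O`, which bears C7 and C8. In partner A the nitrogen N5 carries a methyl group and sits between two carbons: C2 is a bare methylene end with the formal negative charge, and C9 bears a cyano group. In partner B the double bond runs from C7, which bears the amide group, to the unsubstituted end C8. The product is `C[N:5]1[CH2:2][CH2:8][C@@H:7](C(N)=O)[C@H:9]1C#N`, a ring of five atoms. To get there, C2-C8 forms and C9-C7 forms.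

What did the forecaster make of this? The forecaster reasoned that C2 should be the more nucleophilic end of partner A, and it reasoned that the cyano group should spread the charge away from C9. It thought that C8 should be the electrophilic carbon of partner B. The forecaster concluded that C2-C8 should be the shorter of the two contacts at the saddle point, and that C9-C7 should stay clearly longer. For the barrier, the forecaster argued that the unstabilised methylene end would make the climb out of the complex a low one. With a strongly exothermic ring closure in view, the forecaster judged that the transition state should resemble the starting pair.

Now to the calculation, and you should take it one question at a time. How does the path run? The answer is that the path runs in one stage, through an endo saddle point with a single imaginary frequency of 294i cm-1, where the amide carbonyl group is s-cis to the reacting double bond beside it.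

How long are the two contacts there? The optimised saddle point has C2-C8 at 2.28 Å at the transition state. On this bond, the forecast of 2.15 Å for C2-C8 is 0.13 Å shorter than the calculated value and counts as a hit. The other contact appears as C9-C7 at 2.59 Å. The forecast of 2.65 Å for C9-C7 is 0.06 Å longer than the calculated value and counts as a hit.

How far have the bonds come by then? A word on definitions comes in here: charges are IAO charges and bond orders are Wiberg bond orders in the IAO basis, at B3LYP-D3(BJ)/def2-SVP. By that count C2-C8 stands at 30% of its change in bond order at the transition state, and C9-C7 stands at 17% of its change in bond order. For the pair, the two forming bonds have made 23% of their change in bond order on average. As for where the saddle point lies along the path, the blind forecast that the transition state would be early holds: the transition state is early.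

How high is the climb? You need the convention before any energy: unless something else is named, an energy here is an enthalpy at M06-2X/def2-TZVP on geometries from B3LYP-D3(BJ)/def2-SVP in the gas phase, and a barrier is counted from the complex of the two partners. The ring closure comes with a reaction energy in enthalpy between the minima at the two ends of the path at M06-2X/def2-TZVP//B3LYP-D3(BJ)/def2-SVP in the gas phase that comes to -43.1 kcal/mol. The saddle point stands at a barrier in enthalpy above the complex of the two partners at M06-2X/def2-TZVP//B3LYP-D3(BJ)/def2-SVP in the gas phase that comes to 4.5 kcal/mol. Turning to the height of that climb, the blind forecast of 8.0 kcal/mol for the barrier in enthalpy above the complex of the two partners at M06-2X/def2-TZVP//B3LYP-D3(BJ)/def2-SVP in the gas phase lies 3.5 kcal/mol over the calculated value.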